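We start at the left of the board with what is there before anything changes: `[H]/N=C(/C)N/[NH+:9]=[C-:5]/[H].C=[CH2:8]>>[H]/N=C(/C)N[NH:9][CH2:5][CH:8]=C`. One partner is a chain in which an acetamidine unit, a carbon with a methyl group and an imine nitrogen, is tied through an amine nitrogen to N9, and N9 is drawn with a positive formal charge and a double bond to the terminal carbon C5, which is drawn with a negative formal charge and a single hydrogen. The other partner is ethene. On the product side C5-H8 forms, C5-C8 forms and C8-H8 breaks, and the vinyl group that remains sits on C5. In the calculation at the reactant end of the path the two partners lie side by side in one complex.

Atom by atom, the IAO charge, at B3LYP-D3(BJ)/def2-SVP, in e at the reactant end of the path, then at the transition state, then at the product end: N9 -0.07, -0.18, -0.29; C5 -0.32, -0.27, -0.14; H8 0.15, 0.20, 0.14; C8 -0.27, -0.25, -0.14.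

N9 is the nitrogen drawn cationic on the reactant side, placed between the amine nitrogen of the amidine arm and C5, and it carries one hydrogen on both sides of the arrow. We find that among the named atoms N9 has become more negative by 0.11 e on the way to the transition state, more than any other. In the product drawing the formal charges on N9 and C5 are gone, and both atoms are ordinary neutral members of the chain. Along the path, most of the shift in charge on the named atoms comes after the transition state.

The Wiberg bond orders (IAO basis, at B3LYP-D3(BJ)/def2-SVP) of the bonds that change, each at the reactant end of the path, at the transition state and at the product end: C5-H8 0.01, 0.59, 0.93; C5-C8 0.01, 0.52, 1.02; C8-H8 0.94, 0.34, 0.00; C5-N9 1.72, 1.32, 0.99.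

C5, C8 and H8 are the three atoms that close a ring at the transition state, and N9, the neighbour of C5 in the chain, lies outside that ring. For the ring of C5, C8 and H8, the synchronicity at the transition state is 0.93: it is counted only over the bonds that form or break (C5-H8, C5-C8 and C8-H8), not over those that only change their order, and 1 would mean that all of them have gone through the same share of their change in bond order.

What remains for ethene and the chain that ends at C5 is the height of the saddle point, and the computed result is a barrier in electronic energy above the separated molecules at ωB97M-V/def2-TZVP//B3LYP-D3(BJ)/def2-SVP in the gas phase that comes to 28.0 kcal/mol.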